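A: In `COc1ccc(/[CH:1]=[CH:5]/[CH2:8][SiH2:4]C)cc1>>COc1ccc([C@H:1]([CH:5]=[CH2:8])[SiH2:4]C)cc1`, Si4 carries a methyl group and two hydrogens and is bonded to the methylene carbon C8. C8 is joined to C5, C5 is double-bonded to C1, and C1 bears a hydrogen and the ring with its para methoxy group.

B: And on the right-hand side?

A: Si4 stands on C1, which keeps its hydrogen and its ring, while C5 and C8 make up a terminal vinyl group. The step drawn here, read from left to right, is a 1,3-silyl shift of an allylsilane.

B: Which bonds have to change?

A: Si4-C1 forms and Si4-C8 breaks. In the same step, C5-C1 drops to a single bond and C8-C5 rises to a double bond.

B: Does the silicon leave C8 and then arrive at C1, or is it bound to both carbons along the way? And what do those two silicon-carbon bonds look like at the transition state?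

A: Along the path the bonds change in one stage. For scale, the calculation has Si4-C8 measuring 1.91 Å at the reactant end of the path and Si4-C1 measuring 1.92 Å at the product end of the path. The optimised structure of the saddle point has 2.37 Å for Si4-C1 and 2.44 Å for Si4-C8 at the transition state.

B: Charges are IAO charges and bond orders are Wiberg bond orders in the IAO basis. How far has each bond come?

A: Si4-C1 stands at 25% of its change in bond order at the transition state, and Si4-C8 stands at 81% of its change in bond order. Along the path Si4-C8 changes before Si4-C1. On average the two forming and breaking bonds stand at 53% of their change in bond order at the transition state, and the saddle point is central.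

B: Where does the charge go as the silicon travels?

A: At the silicon, the calculation has Si4 with a charge of 0.80 e at the reactant end of the path and Si4 with a charge of 0.89 e at the transition state. The departing carbon shows C8 with a charge of -0.51 e at the reactant end of the path and C8 with a charge of -0.43 e at the transition state. The receiving carbon shows C1 with a charge of -0.15 e at the reactant end of the path and C1 with a charge of -0.27 e at the transition state.

B: How high is the climb?

A: Barriers are counted from the minimum at the reactant end of the path; unless something else is named they are given in electronic energy, in the gas phase, at B3LYP-D3(BJ)/def2-SVP. As computed, with the saddle point and the minima on both sides kept as optimised at B3LYP-D3(BJ)/def2-SVP, the barrier in electronic energy above the minimum at the reactant end of the path in the gas phase comes to 49.9 kcal/mol at B3LYP-D3(BJ)/def2-SVP, 49.8 kcal/mol at M06-2X/6-31G(d), 47.8 kcal/mol at PBE0-D3(BJ)/def2-SVP and 46.1 kcal/mol at PBE0-D3(BJ)/def2-TZVP.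

B: And where does the step end?

A: The calculation gives a reaction energy in electronic energy between the minima at the two ends of the path at B3LYP-D3(BJ)/def2-SVP in the gas phase that comes to 6.5 kcal/mol.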